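Question: for the step `CC(=O)[C@@H:6]([O:8][C:1](C)=[O:7])[CH2:9]C(F)(F)F>>C[C:1]([OH:7])=[O:8].CC(=O)/[CH:6]=[CH:9]/C(F)(F)F`, what barrier and what reaction energy does each level of theory give on the same optimised structures?

H9-O7 forms, while H9-C9 and C6-O8 break. Reading the labels, O7, the carbonyl oxygen of the ester group, takes up H9 from C9, the carbon that bears the trifluoromethyl group. O8 leaves C6 and stays on C1. C9-C6 rises to a double bond, O8-C1 rises to a double bond, and C1-O7 drops to a single bond. The two products are `CC(=O)O` and `CC(=O)/C=C/C(F)(F)F`. The step drawn here, read from left to right, is an ester pyrolysis (syn elimination of an acid from a carboxylic or carbonic ester).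

The saddle point and the minima on both sides were optimised at B3LYP-D3(BJ)/def2-SVP in the gas phase. At this saddle point the reacting atoms H9, O7, C1, O8, C6 and C9 form a ring of six atoms. Its shape is s-cis: the non-reacting carbonyl group on C6 has its oxygen on the same side of its bond to C6 as the forming double bond C9-C6. Every other level named below is a single point on those geometries. How high is the barrier where the geometries were found? What reaction energy goes with it? And what does each single point give for the two quantities?

What follows is electronic energy at B3LYP-D3(BJ)/def2-SVP in the gas phase, with each barrier counted from the reactant at its lowest located minimum, wherever nothing else is named. The step has to cross a barrier of 46.6 kcal/mol at B3LYP-D3(BJ)/def2-SVP in the gas phase, in electronic energy, above the reactant at its lowest located minimum. It comes with a 22.7 kcal/mol reaction energy at B3LYP-D3(BJ)/def2-SVP in the gas phase, in electronic energy, between the separate, relaxed molecules of the two sides.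

The basis set is the first thing to vary, with the functional kept. What does that single point give? The step now shows a barrier of 45.1 kcal/mol at B3LYP-D3(BJ)/def2-TZVP//B3LYP-D3(BJ)/def2-SVP in the gas phase, in electronic energy, above the reactant at its lowest located minimum. Beside it stands a 15.2 kcal/mol reaction energy at B3LYP-D3(BJ)/def2-TZVP//B3LYP-D3(BJ)/def2-SVP in the gas phase, in electronic energy, between the separate, relaxed molecules of the two sides. With B3LYP-D3(BJ)/def2-SVP as the reference, B3LYP-D3(BJ)/def2-TZVP//B3LYP-D3(BJ)/def2-SVP gives a barrier, counted from the reactant at its lowest located minimum, that is 1.5 kcal/mol lower, in electronic energy in the gas phase.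

Next comes a second functional on that same basis set. The saddle point then lies at a barrier of 47.0 kcal/mol at PBE0-D3(BJ)/def2-TZVP//B3LYP-D3(BJ)/def2-SVP in the gas phase, in electronic energy, above the reactant at its lowest located minimum. With it goes a 19.4 kcal/mol reaction energy at PBE0-D3(BJ)/def2-TZVP//B3LYP-D3(BJ)/def2-SVP in the gas phase, in electronic energy, between the separate, relaxed molecules of the two sides. With B3LYP-D3(BJ)/def2-SVP as the reference, PBE0-D3(BJ)/def2-TZVP//B3LYP-D3(BJ)/def2-SVP moves the barrier, counted from the reactant at its lowest located minimum, by no more than 0.4 kcal/mol, in electronic energy in the gas phase: the two values count as about the same.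

Two levels remain, and they share a basis set that neither of the previous single points used. The first of this pair gives a barrier of 48.5 kcal/mol at B3LYP/6-31G(d)//B3LYP-D3(BJ)/def2-SVP in the gas phase, in electronic energy, above the reactant at its lowest located minimum. Its companion figure is an 18.5 kcal/mol reaction energy at B3LYP/6-31G(d)//B3LYP-D3(BJ)/def2-SVP in the gas phase, in electronic energy, between the separate, relaxed molecules of the two sides. With B3LYP-D3(BJ)/def2-SVP as the reference, B3LYP/6-31G(d)//B3LYP-D3(BJ)/def2-SVP gives a barrier, counted from the reactant at its lowest located minimum, that is 1.9 kcal/mol higher, in electronic energy in the gas phase.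

The last single point keeps that basis set and takes a further functional. The step here has a barrier of 57.0 kcal/mol at M06-2X/6-31G(d)//B3LYP-D3(BJ)/def2-SVP in the gas phase, in electronic energy, above the reactant at its lowest located minimum. It comes with a 28.0 kcal/mol reaction energy at M06-2X/6-31G(d)//B3LYP-D3(BJ)/def2-SVP in the gas phase, in electronic energy, between the separate, relaxed molecules of the two sides. With B3LYP-D3(BJ)/def2-SVP as the reference, M06-2X/6-31G(d)//B3LYP-D3(BJ)/def2-SVP gives a barrier, counted from the reactant at its lowest located minimum, that is 10.4 kcal/mol higher, in electronic energy in the gas phase.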